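Drawn as `C/[CH:4]=[CH:1]/[CH2:6][SiH2:8]c1ccco1>>C[C@@H:4]([CH:1]=[CH2:6])[SiH2:8]c1ccco1`, the step has a methyl group and one hydrogen on C4, one hydrogen on C1 and two hydrogens on C6, while Si8 bears two hydrogens and a furan ring, bound through the ring carbon next to the oxygen. As drawn, from left to right, this step is a 1,3-silyl shift of an allylsilane. The molecule on the left is an unbranched four-carbon chain with its double bond between C4 and C1, drawn trans, and with Si8 on the methylene carbon C6 at the end of the chain opposite the methyl group. The molecule on the right is its isomer, branched at C4: C6 is a terminal methylene group, C1 is the inner carbon of the alkene, and C4 is bound to C1, the methyl group, one hydrogen and Si8. Those four different partners make C4 a stereocentre, and the drawing gives it one defined configuration; the molecule on the left has no stereocentre. The new bond on the product side is Si8-C4, which joins silicon to the methyl-bearing carbon. Si8-C6 is lost. C6-C1 rises to a double bond, and C1-C4 drops to a single bond.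

One set of geometries, optimised at B3LYP-D3(BJ)/def2-SVP, serves both levels; electronic energies in the gas phase are used throughout; a reaction energy is the difference between the reactant and the product, each at its lowest located minimum. This step's reaction energy reads 4.3 kcal/mol at B3LYP/def2-SVP and 3.7 kcal/mol at B3LYP-D3(BJ)/def2-SVP; the shift is -0.6 kcal/mol. For this class (227 counted steps), the shift has a median of -2.0 kcal/mol, eight of ten from -2.8 kcal/mol to -0.7 kcal/mol; among those counted, this step lies over that span. On a further step of the class, take 2.0 kcal/mol off its reaction energy at B3LYP/def2-SVP to estimate the one at B3LYP-D3(BJ)/def2-SVP, usually to within 1.3 kcal/mol, that span's farthest reach from its median; it is the shift's spread that the margin measures: how near either level comes to the true value is another matter. Applied to this step, the rule turns 4.3 kcal/mol into 2.3 kcal/mol (less 2.0 kcal/mol), where B3LYP-D3(BJ)/def2-SVP gives 3.7 kcal/mol; 1.4 kcal/mol apart, outside the margin.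

How often such an estimate holds was counted on some computed cases of the class; for further cases it may hold less often.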